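The bonds to be made and broken in `FC(F)(F)c1cccc([C:8]([CH:7]=[C:10]=[O:9])=[O:3])c1.CO[C:4]#[CH:1]>>CO[c:4]1[o:3][c:8](-c2cccc(C(F)(F)F)c2)[cH:7][c:10](=[O:9])[cH:1]1` are these: O3-C4 and C10-C1 are new, and one bond each is given up from the multiple bonds O3-C8, C7-C10 and C4-C1. The step drawn here, read from left to right, is a [4+2] cycloaddition of an alpha-oxoketene with an alkyne to a 4H-pyran-4-one. The left side holds two molecules. The alpha-oxoketene `[O:9]=[C:10]=[CH:7][C:8](=[O:3])c1cccc(C(F)(F)F)c1` supplies a chain of four atoms, O3, C8, C7 and C10, with O3 as the ketone oxygen at one end and C10 as the ketene carbon at the other. C8 carries a phenyl ring with a trifluoromethyl group in the meta position, and C7 carries one hydrogen. The alkyne `[CH:1]#[C:4]OC` supplies the two atoms C4 and C1: C4 carries a methoxy group, and C1, the terminal carbon, carries one hydrogen. The right side holds the single molecule `CO[c:4]1[cH:1][c:10](=[O:9])[cH:7][c:8](-c2cccc(C(F)(F)F)c2)[o:3]1`, whose six-membered ring contains one oxygen and five carbons. O3 is now joined to C4, and C10 to C1, each by a single bond. O3-C8 drops to a single bond, and C7-C10 drops to a single bond as well. C8-C7 rises to a double bond. The triple bond C4-C1 becomes a double bond. C10, the ketene carbon on the left, is the ketone carbon of the ring on the right, with O9 as its oxygen. O3, the ketone oxygen on the left, is the ring oxygen on the right, with the methoxy-bearing C4 and the aryl-bearing C8 as its two neighbours. The class is one in which two molecules become one; energies, geometries and harmonic frequencies alike come from B3LYP-D3(BJ)/def2-SVP, gas phase; each reaction energy is the difference between the separate, relaxed molecules of the two sides: what the product side has, less what the reactant side has; 298.15 K, every species an ideal gas at 1 atm. The correction of this step is +19.0 kcal/mol: its reaction energy is -74.3 kcal/mol in electronic energy and -55.3 kcal/mol in free energy. Two molecules end as one, so free motion has turned into vibration: the entropy term alone comes to +15.2 kcal/mol; zero-point energy and thermal enthalpy make up the other +3.8 kcal/mol of the correction. For the 22,021 computed steps of whatever class in which two molecules become one, the largest with 28 non-hydrogen atoms, the corrections have their median at +18.1 kcal/mol; +16.1 kcal/mol to +19.7 kcal/mol holds four in five; without a class to go by, the estimate is the electronic reaction energy plus 18.1 kcal/mol, give or take 2.0 kcal/mol. That count is mostly of cycloadditions, though, and a whole class of any kind can lie outside its margin, often at about 15 kcal/mol. In this one class 277 steps are counted: median correction +18.8 kcal/mol, four fifths of them between +17.5 kcal/mol and +20.1 kcal/mol; the step told here stands inside that range. For a further step of the class: add 18.8 kcal/mol to its electronic reaction energy to obtain the one in free energy; margin 1.3 kcal/mol (how far that range reaches from its median); it is the correction's spread that the margin measures: how accurate the reaction energy is at this level is another matter. On this step the coarser rule gives -56.2 kcal/mol against -55.3 kcal/mol computed: 0.9 kcal/mol apart, inside the coarser rule's margin of 2.0 kcal/mol. With the class known, -74.3 kcal/mol plus 18.8 kcal/mol comes to -55.5 kcal/mol, which leaves 0.2 kcal/mol to the computed -55.3 kcal/mol, inside the class's margin of 1.3 kcal/mol; here the class's rule comes nearer.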